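Two fluorine atoms on one carbon, a single hydrogen on the end of an alkyne, and a carbon with no hydrogen right next to the triple bond: these are the groups at the reacting atoms in `[F:8][C:5][F:9].CC(C)(OC(F)(F)F)[C:4]#[CH:3]>>CC(C)(OC(F)(F)F)[C:4]1=[CH:3][C@@:5]1([F:8])[F:9]`. The step drawn here, read from left to right, is an addition of a singlet carbene to an alkyne (a cyclopropene forms).

Take the two molecules in turn. `[F:8][C:5][F:9]` is a single carbon, C5, with F8 and F9 attached and no other substituent. As drawn, this carbon has two bonds and carries no formal charge. `[CH:3]#[C:4]C(C)(C)OC(F)(F)F` is a terminal alkyne with its triple bond between C3 and C4. C3 is the end of the chain and bears one hydrogen. C4 bears the substituent that holds the rest of the molecule. The carbon of that substituent attached to C4 has no hydrogen on it: it holds two methyl groups and an oxygen, and the oxygen carries a trifluoromethyl group. The two alkyne carbons are therefore different as drawn, one with a hydrogen and the other with this branched ether group.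

Now compare the two sides of the reaction. Two bonds form, C5-C3 and C5-C4, and both of them start from the same carbon. The bond between C3 and C4 is drawn as a triple bond on the left and as a double bond on the right. No atom leaves: every atom of the two starting molecules is found again in `CC(C)(OC(F)(F)F)[C:4]1=[CH:3][C:5]1([F:8])[F:9]`. F8 and F9 stay on C5, the hydrogen stays on C3, and the branched ether group stays on C4.

The product has one three-membered ring, made up of three carbons. Its members are C3, C4 and C5. C5 has two bonds on the left and four on the right, and it is now the ring carbon with two fluorines. C3 and C4 are the two ring carbons joined by the double bond. The new bonds differ at their alkyne ends: C5-C3 ends on the carbon with the hydrogen, and C5-C4 ends on the carbon with the branched ether group.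

Counted from the complex of the two partners, the energies are electronic, at B3LYP-D3(BJ)/def2-SVP in the gas phase; how far a bond has come is measured by the share made of its change in Wiberg bond order from end to end of the path. The barrier comes to 9.5 kcal/mol, the reaction energy to -54.4 kcal/mol. The saddle point in numbers: C5-C3 2.53 Å (bond order 0.35) and C5-C4 1.96 Å (bond order 0.40). The 207 steps of its class, computed alike, have a median of 27% for how far the two forming bonds have come at the saddle point, and eight of ten lie between 20% and 36%; here it is 36% on the mean: this step lies at the upper edge of that span, within a point of its end. Halved at the median of their reaction energies, -55.8 kcal/mol, these steps show a median of 25% at the saddle points of the more downhill half and of 32% in the other half: in this class the bonds have come less far at the saddle points of the more downhill steps; this step is of the less downhill half. Over 167 classes computed alike the classes' saddle points lie at a median of 26% in the most downhill third of the classes, by their median reaction energies (-107.9 kcal/mol to -35.0 kcal/mol), of 39% in the middle third and of 51% in the third at the uphill end (-7.8 kcal/mol to +38.4 kcal/mol); this step's class, at -55.8 kcal/mol, stands in the first third; for related steps textbooks know this direction, the more downhill the earlier the saddle point, as the Hammond postulate. A next step of this step's class has 9 points to allow for around the class's median: eight of ten or more of its steps keep within that; less far the more downhill that next step is.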